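Question: for the cycloaddition `CC(C)(C)[CH:1]=[N+:4]=[N-:3].FC(F)(F)[C:5]#[CH:2]>>CC(C)(C)[C@@H:1]1[N:4]=[N:3][CH:2]=[C:5]1C(F)(F)F`, what does "the barrier" mean, and which numbers can carry that name?

The bonds change within a ring of five atoms: C1, N4, N3, C2 and C5. Three of them come from the diazo compound `CC(C)(C)[CH:1]=[N+:4]=[N-:3]`, where C1 bears the tert-butyl group and N3 is the terminal nitrogen with the formal negative charge. The other two come from the alkyne `FC(F)(F)[C:5]#[CH:2]`, where C5 bears the trifluoromethyl group and C2 carries a hydrogen. Two new bonds close the ring: C1-C5 forms and N3-C2 forms. Within the alkyne, C5-C2 drops to a double bond, and in the diazo unit C1-N4 drops to a single bond. The product is `CC(C)(C)[C@@H]1N=NC=C1C(F)(F)F`, with the tert-butyl and trifluoromethyl groups on neighbouring ring carbons.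

One saddle point lies between the two sides. How high is it, and counted from where? Does the answer depend on the level at which the same geometries are evaluated, and on the medium around them?

A convention comes before any energy: the level is ωB97M-V/def2-TZVP//B3LYP-D3(BJ)/def2-SVP in the gas phase and the energies are given in electronic energy, unless something else is named; a barrier is counted from the separated molecules. Under this convention the calculation gives a barrier of 8.2 kcal/mol in electronic energy above the separated molecules at ωB97M-V/def2-TZVP//B3LYP-D3(BJ)/def2-SVP in the gas phase.

The starting point of the count is the next matter to settle. The two partners form a complex on their way to the saddle point, and this complex is a zero of its own. Counting from it, the same saddle point shows a barrier of 12.9 kcal/mol in electronic energy above the complex of the two partners at ωB97M-V/def2-TZVP//B3LYP-D3(BJ)/def2-SVP in the gas phase. For the level of the geometries themselves, counted from the complex of the two partners the barrier in electronic energy at B3LYP-D3(BJ)/def2-SVP in the gas phase is 7.5 kcal/mol higher than counted from the separated molecules. One caution: in a basis of this size each partner borrows the other's basis functions once the two are close, which lowers the complex and the transition state by a few kcal/mol against the separated molecules (basis-set superposition).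

Next comes the level of theory, with nothing about the structures altered. In detail, with the saddle point and the minima on both sides kept as optimised at B3LYP-D3(BJ)/def2-SVP, the barrier in electronic energy above the separated molecules in the gas phase comes to 3.6 kcal/mol at B3LYP-D3(BJ)/def2-SVP, 9.7 kcal/mol at B3LYP/6-31G(d), 4.9 kcal/mol at M06-2X/6-31G(d), 6.9 kcal/mol at PBE0-D3(BJ)/def2-TZVP and 8.2 kcal/mol at ωB97M-V/def2-TZVP. Each entry can also be set against the geometry's own level. For the first alternative, in electronic energy in the gas phase, the change from B3LYP-D3(BJ)/def2-SVP to B3LYP/6-31G(d)//B3LYP-D3(BJ)/def2-SVP raises the barrier, counted from the separated molecules, by 6.1 kcal/mol. For the second, in electronic energy in the gas phase, the change from B3LYP-D3(BJ)/def2-SVP to M06-2X/6-31G(d)//B3LYP-D3(BJ)/def2-SVP raises the barrier, counted from the separated molecules, by 1.3 kcal/mol. For the third, in electronic energy in the gas phase, the change from B3LYP-D3(BJ)/def2-SVP to PBE0-D3(BJ)/def2-TZVP//B3LYP-D3(BJ)/def2-SVP raises the barrier, counted from the separated molecules, by 3.2 kcal/mol.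

The medium comes at the end, with two solvents and two continuum models for each. For acetonitrile, going from the gas phase to a conductor-like polarizable continuum model of acetonitrile at B3LYP-D3(BJ)/def2-SVP, in electronic energy, raises the barrier, counted from the separated molecules, by 1.4 kcal/mol. With the other model of that solvent, going from the gas phase to the SMD (solvation model based on density) continuum model of acetonitrile at B3LYP-D3(BJ)/def2-SVP, in electronic energy, moves the barrier, counted from the separated molecules, by 0.8 kcal/mol, which counts as about the same. For toluene, going from the gas phase to a conductor-like polarizable continuum model of toluene at B3LYP-D3(BJ)/def2-SVP, in electronic energy, moves the barrier, counted from the separated molecules, by 0.8 kcal/mol, which counts as about the same. Finally, going from the gas phase to the SMD (solvation model based on density) continuum model of toluene at B3LYP-D3(BJ)/def2-SVP, in electronic energy, moves the barrier, counted from the separated molecules, by 0.5 kcal/mol, which counts as about the same.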